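Four bonds are at stake in `N/[C:6](N[CH:8]=[O:1])=[CH:5]\O>>N[C:6]12N[C@@H:8]1[O:1][C@@H:5]2O`: C6-C8, C5-O1, C6-C5 and C8-O1. In this step, as in every member of its class, a carbon-carbon bond forms, a carbon-oxygen bond forms, a carbon-carbon double bond becomes a single bond and a carbon-oxygen double bond becomes a single bond; the members are steps that start from one molecule, all from a public data set and recomputed here. The class takes in which changing bonds share an atom and leaves out all else in a structure; in size the members go up to 9 non-hydrogen atoms. The reactant is an open-chain enol. C6 and C5 share the carbon-carbon double bond; C5 carries a hydroxyl group and one hydrogen, and C6 carries an amino group and a second nitrogen. That second nitrogen bears one hydrogen and links C6 to C8, the carbon of a formyl group, which holds one hydrogen and the double bond to O1. Counted along the chain, C6 and C8 stand two bonds apart, and C5 and O1 stand four bonds apart. In the step, C6-C8 forms across that nitrogen and C5-O1 forms between the two ends of the chain; C6-C5 drops to a single bond and C8-O1 drops to a single bond. At the saddle point the reacting atoms form a ring of four atoms. The product is bicyclic: a three-membered ring of C6, C8 and the nitrogen shares the new C6-C8 bond with a four-membered ring of C6, C8, O1 and C5. O1 now bridges C8 and C5, C8 bears one hydrogen, C5 bears the hydroxyl group and one hydrogen, and C6 bears the amino group. On geometries from B3LYP-D3(BJ)/def2-SVP throughout: electronic energies in the gas phase, with barriers from the minimum at the reactant end of the path. -2.9 kcal/mol: by so much this step's barrier moves from B3LYP-D3(BJ)/def2-SVP, 85.9 kcal/mol, to ωB97M-V/def2-TZVP, 83.0 kcal/mol. That move has a median of -2.7 kcal/mol in its class (118 steps computed alike) and runs from -4.7 kcal/mol to -1.2 kcal/mol in eight of ten: this step lies inside that span. In eight of ten or more of these steps the class's median, added to the barrier at B3LYP-D3(BJ)/def2-SVP, gave the barrier at ωB97M-V/def2-TZVP to within 2.0 kcal/mol: on a next step of the class computed alike allow for that much. Left as it stands, this step's 85.9 kcal/mol at B3LYP-D3(BJ)/def2-SVP lies 2.9 kcal/mol from its barrier at ωB97M-V/def2-TZVP; the sum with the median, 83.2 kcal/mol, is 0.2 kcal/mol off, within the allowance. The 118 steps counted include this step.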